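How far along its path does the saddle point of this step lie, and where does that put it among the steps of its own class?

Let us begin with what the drawing gives us, the groups on and beside the reacting atoms. The azide `N#CC[N:1]=[N+:7]=[N-:6]` carries a cyanomethyl group on N1: a methylene carbon is bonded to N1, and the cyano group is bonded to that methylene carbon. N7, the middle nitrogen, bears a formal plus charge and carries no group. N6, the terminal nitrogen, bears a formal minus charge and also carries no group. The alkyne `CO[C:8]#[CH:5]` has two different ends: C5 bears one hydrogen, and C8 bears a methoxy group, with the oxygen bonded directly to C8. The product is `CO[c:8]1[n:6][n:7][n:1](CC#N)[cH:5]1`.

The step drawn here, read from left to right, is a 1,3-dipolar cycloaddition of an azide to an alkyne.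

Now follow the atoms from left to right. N1 meets C5, the alkyne carbon with the hydrogen, and N1-C5 forms. N6 meets C8, the alkyne carbon with the methoxy group, and N6-C8 forms. Those are the two new bonds, and no bond breaks in this step. Two bonds already present change only in order. N7-N6 is drawn double in the azide, C5-C8 is drawn triple in the alkyne, and the bond order of each goes down from one end of the step to the other.

The product holds one five-membered ring, made of three nitrogens and two carbons. Walk round it from the carbon with the methoxy group and you pass C8, N6, N7, N1 and C5, and then you are back at C8. Each group stays where it began: the cyanomethyl group on N1, the methoxy group on C8 and the hydrogen on C5. The step as drawn therefore pairs the substituted nitrogen with the carbon that bears hydrogen, and the bare terminal nitrogen with the carbon that bears the methoxy group. The formal charges of the azide are gone from the drawing of the product, which shows none.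

A bond's progress is the share made of its change in Wiberg bond order from end to end of the path; the energies, electronic, in the gas phase, at B3LYP-D3(BJ)/def2-SVP, count from the complex of the two partners. 22.0 kcal/mol is the barrier, -74.7 kcal/mol the reaction energy. At the saddle point N1-C5 measures 2.21 Å (bond order 0.26) and N6-C8 measures 2.30 Å (bond order 0.25). 20%: so far, on the mean, the two forming bonds have come at the saddle point; over 145 steps of the class, computed alike, the median is 22%, and the middle eight tenths run from 21% to 24%: this step lies at the lower edge of that span, within a point of its end. Of these steps the half with a reaction energy of -66.6 kcal/mol or under has its saddle points at a median of 21%, the other half at 22%: within a point of each other: in this class the two halves do not part; this step is of the more downhill half. Beside two other classes computed alike, from the most downhill on, each with its median reaction energy and the median of how far the bonds have come at its saddle points: this step's own class, 145 steps: -66.6 kcal/mol, 22%; 415 steps of the kind a 1,3-dipolar cycloaddition of a nitrone to an alkene: -20.9 kcal/mol, 39%; 54 steps of the kind an ester pyrolysis (syn elimination of an acid from a carboxylic or carbonic ester): +9.6 kcal/mol, 53%. In this step's class the bonds have come within 2 points of the class's median in eight of ten or more of the steps: so much to allow for on a next step of the class.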